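`COC(=O)[N:9]=[N+:8]=[N-:3].CC(=O)O[CH:7]=[CH2:5]`

Notes to self on this azide and alkene, starting from the drawing. N9, the azide nitrogen bonded to the carbonyl carbon, carries the methoxycarbonyl group. N8 sits in the middle of the azide chain and N3 at its open end. On the alkene, C7 carries the acetoxy oxygen and one hydrogen, and C5 is the bare methylene end. The whole step as drawn: `COC(=O)[N:9]=[N+:8]=[N-:3].CC(=O)O[CH:7]=[CH2:5]>>COC(=O)[N:9]1[N:8]=[N:3][C@@H:7](OC(C)=O)[CH2:5]1`.

As drawn, from left to right, this step is a 1,3-dipolar cycloaddition of an azide to an alkene.

Reading across the arrow, N9 is joined to C5 on the right-hand side and N3 is joined to C7, so two bonds form, N9-C5 and N3-C7, and a ring closes. The drawn ring holds five atoms: N9, N8, N3, C7 and C5. N9-N8 drops to a single bond. C5-C7 drops to a single bond as well. The methoxycarbonyl group stays on N9 and the acetoxy group stays on C7, which is drawn as a stereocentre in the ring.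

Still open after all this: how high the climb is, where its top lies, and how the two new bonds relate in time. Conventions for these notes: unless the sentence names something else, read every energy as electronic energy at B3LYP-D3(BJ)/def2-SVP in the gas phase and every barrier as measured from the complex of the two partners. The bond orders are of Wiberg's kind, in the IAO basis.

Where does the transition state lie? The transition state comes at 44% of the stretch of the path in which the bonds change. The atoms to look at there are N9, C5, N3 and C7: the point at 44% of the stretch of the path in which the bonds change has an electronic energy at B3LYP-D3(BJ)/def2-SVP in the gas phase of 23.6 kcal/mol above the complex of the two partners, with 2.10 Å for N9-C5 (bond order 0.35), 2.18 Å for N3-C7 (0.34). The climb to this saddle point comes out as a 23.6 kcal/mol barrier in electronic energy above the complex of the two partners at B3LYP-D3(BJ)/def2-SVP in the gas phase. A second figure for the same climb is a 27.4 kcal/mol barrier in electronic energy above the complex of the two partners at ωB97M-V/def2-TZVP//B3LYP-D3(BJ)/def2-SVP in the gas phase.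

How far have the forming bonds got at this saddle point? At the transition state the two forming bonds stand, on average, at 35% of their change in bond order; under 40% counts as early and over 60% as late, so it is early; the per cent of the stretch measures something else, the place on the way.

Do N9-C5 and N3-C7 change together or one after the other? Along the path N9-C5 and N3-C7 change together. Bond by bond, N9-C5 reaches half of its change at 54% of the stretch of the path in which the bonds change, and N3-C7 reaches half of its change at 55% of that stretch. The path runs in one stage.

Beyond the saddle point, the atoms to look at are again N9, C5, N3 and C7: the point at 96% of the stretch of the path in which the bonds change has an electronic energy at B3LYP-D3(BJ)/def2-SVP in the gas phase of 10.0 kcal/mol below the complex of the two partners, with 1.57 Å for N9-C5 (bond order 0.91), 1.62 Å for N3-C7 (0.89). At 96% of that stretch the path is not yet at its end: the energy there lies 9.3 kcal/mol above the minimum at the product end of the path. The step has a reaction energy of -19.3 kcal/mol in electronic energy between the minima at the two ends of the path at B3LYP-D3(BJ)/def2-SVP in the gas phase.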